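Which bonds have to be made and which broken, atom by atom, in the step `Fc1cc(F)cc([C:3]#[N+:8][S-:1])c1.C[C:5]#[C:6]Br>>C[c:5]1[s:1][n:8][c:3](-c2cc(F)cc(F)c2)[c:6]1Br`?

The step drawn here, read from left to right, is a 1,3-dipolar cycloaddition of a nitrile sulfide to an alkyne.

C3-C6 and S1-C5 are the two bonds to make, and no bond breaks outright. C3-C6 joins the nitrile carbon of the nitrile sulfide to the alkyne carbon that bears bromine. S1-C5 joins the terminal sulfur of the nitrile sulfide to the alkyne carbon that bears the methyl group. C3-N8 is drawn as a triple bond in the nitrile sulfide and as a ring bond in the product. C6-C5 is drawn as a triple bond in the alkyne and as a ring bond in the product. The nitrile sulfide is an open chain of three atoms, C3, N8 and S1. N8 carries a formal positive charge and S1 a formal negative charge. C3 also carries a phenyl ring with a fluorine at each of its two meta positions. The alkyne is propyne with a bromine in place of its terminal hydrogen: C5 carries the methyl group and C6 the bromine. The product is an isothiazole, with five atoms in its ring. The ring sequence is S1, N8, C3, C6, C5. S1 and N8 carry no formal charge in the product. There the bromine on C6 stands between the methyl group on C5 and the aryl group on C3.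

No structure was relaxed in a solvent model: each such model acts on the gas-phase geometries as they are; each barrier stands above the separated molecules; all barriers rest on electronic energies from B3LYP-D3(BJ)/def2-SVP. For this step the calculation gives a barrier of 8.9 kcal/mol in the gas phase and of 10.0 kcal/mol in a conductor-like polarizable continuum model of toluene: the change of medium shifts the barrier by +1.1 kcal/mol. Taking the 413 counted steps of the class together, the shift of the barrier has +1.3 kcal/mol as its median and +1.0 kcal/mol to +2.0 kcal/mol as the span of eight in ten; this step is one of the counted; it lies within that span. As for a further step of this class, the estimate of the barrier in the conductor-like model of toluene is the value in the gas phase plus 1.3 kcal/mol; the margin on that is 0.7 kcal/mol, the span's greatest distance from the median; the margin tells how well the one medium's barrier can stand in for the other's, nothing on the continuum model's accuracy; more than half of the median shift is margin here (0.7 kcal/mol of 1.3 kcal/mol): the direction carries to a further step, the size much less so. On the present step 8.9 kcal/mol plus 1.3 kcal/mol comes out at 10.2 kcal/mol, while the conductor-like model of toluene gives 10.0 kcal/mol; the two lie 0.2 kcal/mol apart, inside the margin; the barrier in the gas phase, left as it is, lies 1.1 kcal/mol from the value computed in the conductor-like model of toluene.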